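The diene `CC1=CC=CC1` is a five-membered carbon ring. With labels it reads `C[C:5]1=[CH:7][CH:2]=[CH:8]C1`. C5 bears a methyl group and is joined to the ring's methylene carbon; C8, the other end of the diene, carries one hydrogen and is joined to the same methylene carbon. Between the two ends lie C7 and C2.

The partner is the aldehyde `C[CH:9]=[O:4]`. Its carbonyl carbon C9 bears a methyl group and one hydrogen, and its oxygen is O4.

Which bonds must change to reach `C[C@@:5]12C[C@@H:8]([CH:2]=[CH:7]1)[C@@H:9](C)[O:4]2`? C8-C9 forms and C5-O4 forms. C8-C2 drops to a single bond, C7-C5 drops to a single bond, and C2-C7 rises to a double bond. C9-O4 drops to a single bond. The oxygen ends up on the methyl-bearing carbon C5, and the product is bicyclic, with the methylene carbon as a bridge.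

What shape does the saddle point take? The reacting atoms C5, C7, C2, C8, C9 and O4 form a ring of six atoms there, and the approach is endo.

Where do the geometries come from? The saddle point and the minima on both sides were optimised at B3LYP-D3(BJ)/def2-SVP in the gas phase, and each further level is a single point on these structures. A word on conventions comes before any energy: what follows is electronic energy at B3LYP-D3(BJ)/def2-SVP in the gas phase wherever nothing else is named, with each barrier counted from the separated molecules.

How high is the barrier at the level of the geometries, and what does each of the two other levels make of the same step? In the calculation, with the saddle point and the minima on both sides kept as optimised at B3LYP-D3(BJ)/def2-SVP, the barrier in electronic energy above the separated molecules in the gas phase comes to 15.0 kcal/mol at B3LYP-D3(BJ)/def2-SVP, 18.6 kcal/mol at B3LYP-D3(BJ)/def2-TZVP and 19.3 kcal/mol at ωB97X-D/6-311+G(d,p).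

What is the energy of the product side against the two reactants? At the level of the geometries the calculation finds a reaction energy of -10.1 kcal/mol in electronic energy between the separate, relaxed molecules of the two sides at B3LYP-D3(BJ)/def2-SVP in the gas phase. The same method with the second basis set yields a reaction energy of -4.0 kcal/mol in electronic energy between the separate, relaxed molecules of the two sides at B3LYP-D3(BJ)/def2-TZVP//B3LYP-D3(BJ)/def2-SVP in the gas phase. The third level comes to a reaction energy of -10.6 kcal/mol in electronic energy between the separate, relaxed molecules of the two sides at ωB97X-D/6-311+G(d,p)//B3LYP-D3(BJ)/def2-SVP in the gas phase.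

How does each barrier stand against that of the geometries' own level? For the second level, in electronic energy in the gas phase, the change from B3LYP-D3(BJ)/def2-SVP to B3LYP-D3(BJ)/def2-TZVP//B3LYP-D3(BJ)/def2-SVP raises the barrier, counted from the separated molecules, by 3.6 kcal/mol. For the third, in electronic energy in the gas phase, the change from B3LYP-D3(BJ)/def2-SVP to ωB97X-D/6-311+G(d,p)//B3LYP-D3(BJ)/def2-SVP raises the barrier, counted from the separated molecules, by 4.3 kcal/mol.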